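We begin with what sits on the reacting atoms in `C[S:6]Cc1cccc(C(F)(F)F)c1.C[CH2:1][Br:2]>>C[S@+:6](Cc1cccc(C(F)(F)F)c1)[CH2:1]C.[Br-:2]`: S6 carries a methyl group and a methylene that leads to a ring bearing a trifluoromethyl group, while C1 carries a methyl group and Br2. On the right, S6 has a positive charge and three carbon groups, and a bromide anion stands beside it. So S6-C1 forms and C1-Br2 breaks.

As drawn, from left to right, this step is a bimolecular alkylation of a sulfide by an alkyl halide to a sulfonium salt.

Let us first think through what one would expect from these structures alone. The forecaster reasoned that the trifluoromethyl group would pull electron density from S6 through the methylene and raise the barrier a little. The methyl group on C1 should add a small penalty and still leave the side opposite Br2 open to attack. To the forecaster bromide and a soft sulfur looked like a well matched pair. The forecaster judged the height of the barrier from these effects. The forecaster reasoned that a soft neutral sulfur would have to build considerable bond order before bromide could leave, and that the charge-separated side would be the less stable one. The transition state should therefore come late. The forecaster expected C1-Br2 to change before S6-C1, all in one smooth stage through a single saddle.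

Now we turn to the calculation. Barriers are counted from the complex of the two partners; unless something else is named they are given in electronic energy, in a conductor-like polarizable continuum model of acetonitrile, at B3LYP-D3(BJ)/ma-def2-SVP (with p functions on hydrogen); the geometries were optimised in that medium too. The bond orders are of Wiberg's kind, in the IAO basis.

Where does the transition state lie? The transition state comes at 50% of the stretch of the path in which the bonds change.

Our eyes go to S6-C1 and C1-Br2 here: 50% into the stretch of the path in which the bonds change, the electronic energy at B3LYP-D3(BJ)/ma-def2-SVP (with p functions on hydrogen) in a conductor-like polarizable continuum model of acetonitrile stands at 17.3 kcal/mol above the complex of the two partners; S6-C1 is 2.50 Å long (bond order 0.39), C1-Br2 is 2.59 Å long (0.41).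

The saddle carries a 23.4 kcal/mol barrier in electronic energy above the complex of the two partners at ωB97M-V/def2-TZVP//B3LYP-D3(BJ)/ma-def2-SVP (with p functions on hydrogen) in a conductor-like polarizable continuum model of acetonitrile. The climb on the path itself comes to a 17.3 kcal/mol barrier in electronic energy above the complex of the two partners at B3LYP-D3(BJ)/ma-def2-SVP (with p functions on hydrogen) in a conductor-like polarizable continuum model of acetonitrile. The blind forecast of 22.0 kcal/mol for the barrier in electronic energy above the complex of the two partners at B3LYP-D3(BJ)/ma-def2-SVP (with p functions on hydrogen) in a conductor-like polarizable continuum model of acetonitrile lies 4.7 kcal/mol over the calculated value.

Now the position of the saddle: the blind forecast that the transition state would be late does not hold: judged by how far the bond changes have come at the transition state, 49% on average (under 40% early, over 60% late), the transition state is central; the per cent of the stretch says where it lies on the way, which is another measure.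

We take each bond's own midpoint next. C1-Br2 reaches half of its change at 44% of the stretch of the path in which the bonds change. S6-C1 reaches half of its change at 57% of that stretch. On the sequence, the blind forecast that C1-Br2 would change before S6-C1 along the path has the numbers leaning in its favour: they put C1-Br2 ahead, though not by enough on every measure for a firm call.

The forecast that the path would run in one stage holds: the path runs in one stage.

Then we look again at S6-C1 and C1-Br2: 97% into the stretch of the path in which the bonds change, the electronic energy at B3LYP-D3(BJ)/ma-def2-SVP (with p functions on hydrogen) in a conductor-like polarizable continuum model of acetonitrile stands at 4.0 kcal/mol above the complex of the two partners; S6-C1 is 1.98 Å long (bond order 0.88), C1-Br2 is 3.02 Å long (0.05).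

The point at 97% of that stretch is not the path's end: its energy stands 11.1 kcal/mol above the minimum at the product end of the path.

The calculation gives a -7.1 kcal/mol reaction energy in electronic energy between the minima at the two ends of the path at B3LYP-D3(BJ)/ma-def2-SVP (with p functions on hydrogen) in a conductor-like polarizable continuum model of acetonitrile. The forecast that the charge-separated side would be the less stable one does not hold at this level.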